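Which bonds have to go in `COC(=O)[C@H]1[C@H]([N+](=O)[O-])[C@@:1]2(C)[N:4]=[N:8][C@@H:2]1[N:3]=[N:9]2>>COC(=O)[C@H]1[C@H]([N+](=O)[O-])[C:1](C)=[N:4][N:8]=[CH:2]1.[N:3]#[N:9]`? Two bonds break, C1-N9 and N3-C2, and no bond forms between atoms that were apart. Now read the reactant with me. C1 carries the methyl group, C2 carries a hydrogen, and these two carbons are the bridgeheads. Three bridges join them. One runs through N4 and N8, which are double-bonded to each other. One runs through N9 and N3, also double-bonded to each other. The third is a pair of carbons: the one next to C1 bears the nitro group, and the one next to C2 bears the ester group.

What happens when the two bonds break? N9 and N3 leave as a molecule of dinitrogen. C1-N4 rises to a double bond, C2-N8 rises to a double bond, N3-N9 rises to a triple bond, and N8-N4 drops to a single bond. What remains is a six-membered ring of C1, N4, N8, C2 and the two substituted carbons, and both of those carbons keep their groups.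

The step drawn here, read from left to right, is a retro-Diels-Alder loss of dinitrogen from the bicyclic adduct of an azine and an alkene.

You now have the structures, and three questions are open. How high is the barrier? How far does that number differ from one level to another? And what separates the two sides in energy? Before you take any number, fix the ground rules: the level here is B3LYP-D3(BJ)/def2-SVP in the gas phase and the kind of energy electronic energy, save where another is named; a barrier is measured from the reactant at its lowest located minimum. The saddle point and the minima on both sides were optimised at B3LYP-D3(BJ)/def2-SVP, and every other level here is a single point on those geometries.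

Take the shifts next, one level at a time. With B3LYP-D3(BJ)/def2-SVP as the reference, M06-2X/6-311+G(d,p)//B3LYP-D3(BJ)/def2-SVP gives a barrier, counted from the reactant at its lowest located minimum, that is 1.9 kcal/mol higher, in electronic energy in the gas phase. For the other level, with B3LYP-D3(BJ)/def2-SVP as the reference, PBE0-D3(BJ)/def2-TZVP//B3LYP-D3(BJ)/def2-SVP gives a barrier, counted from the reactant at its lowest located minimum, that is 2.5 kcal/mol higher, in electronic energy in the gas phase.

And the barriers themselves? On the geometries optimised at B3LYP-D3(BJ)/def2-SVP, the saddle point's and those of the minima on both sides, the barrier in electronic energy above the reactant at its lowest located minimum in the gas phase comes to 8.3 kcal/mol at B3LYP-D3(BJ)/def2-SVP, 10.2 kcal/mol at M06-2X/6-311+G(d,p) and 10.8 kcal/mol at PBE0-D3(BJ)/def2-TZVP.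

Now look at the two ends of the step, with the dinitrogen gone as a separate molecule. The calculation finds a reaction energy of -34.4 kcal/mol in electronic energy between the separate, relaxed molecules of the two sides at B3LYP-D3(BJ)/def2-SVP in the gas phase. Next comes a reaction energy of -37.7 kcal/mol in electronic energy between the separate, relaxed molecules of the two sides at M06-2X/6-311+G(d,p)//B3LYP-D3(BJ)/def2-SVP in the gas phase. The remaining entry is a reaction energy of -29.7 kcal/mol in electronic energy between the separate, relaxed molecules of the two sides at PBE0-D3(BJ)/def2-TZVP//B3LYP-D3(BJ)/def2-SVP in the gas phase.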